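What barriers and transition states does the cycloaddition of `C=C(C)/C=C/Cl` with `C=CC(N)=O` show along its four paths?

In the diene `C[C:7](=[CH2:4])/[CH:1]=[CH:3]/Cl`, a chlorine sits on the terminal carbon C3 and a methyl group sits on the internal carbon C7, next to the methylene end C4; C1 joins C7 to C3. In the partner `NC(=O)[CH:8]=[CH2:6]`, the amide group sits on C8, and C6 is the methylene end. Each path forms two new bonds, and the fork lies in which ones. Path 3 and path 4 join C4 to C8 and C3 to C6, while path 2 and path 1 join C4 to C6 and C3 to C8. In all four, C7-C1 rises to a double bond, while C4-C7, C1-C3 and the carbon-carbon double bond of the amide partner each drop to a single bond. Within each pairing the two paths go by a shape name: path 3 is endo and path 4 exo, path 2 is exo and path 1 endo. All four have the diene s-cis, and the reacting atoms form a ring of six atoms at the transition state. The products differ accordingly: path 3 gives `CC1=C[C@H](Cl)C[C@H](C(N)=O)C1`, path 4 gives `CC1=C[C@H](Cl)C[C@@H](C(N)=O)C1`, path 2 gives `CC1=C[C@@H](Cl)[C@H](C(N)=O)CC1` and path 1 gives `CC1=C[C@H](Cl)[C@H](C(N)=O)CC1`.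

The forecaster reasoned that the chlorine on C3 and the methyl on C7 would both make C4 the most nucleophilic end of the diene. It reasoned that C6 would be the most electrophilic carbon of the amide partner. The forecaster expected that pairing C4 with C6 and C3 with C8 would let both directing effects reinforce each other. Pairing C4 with C8 and C3 with C6 would fight both substituents and should give higher barriers. The forecaster argued that the endo approach would gain stabilisation from the amide carbonyl over the diene; it thought that this would put endo below exo in both pairings. The forecaster expected that the barriers would rise from path 1 through path 2 and path 3 to path 4.

What follows is electronic energy at ωB97M-V/def2-TZVP on geometries from B3LYP-D3(BJ)/def2-SVP in the gas phase wherever nothing else is named, with each barrier counted from the separated molecules. On the four barriers, the blind forecast that the barriers would rise in the order path 1, path 2, path 3 and path 4 holds as far as the calculation tells them apart: in rising order of the barrier in electronic energy above the separated molecules at ωB97M-V/def2-TZVP//B3LYP-D3(BJ)/def2-SVP in the gas phase: path 1, 15.6 kcal/mol, and path 2, 16.3 kcal/mol, about the same; path 3, 17.8 kcal/mol, and path 4, 18.1 kcal/mol, about the same.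

Two of these paths share the pairing of C4 with C6. Between them, the barrier in electronic energy above the separated molecules at ωB97M-V/def2-TZVP//B3LYP-D3(BJ)/def2-SVP in the gas phase of path 1 and that of path 2 lie 0.7 kcal/mol apart, which counts as about the same. Path 1 and path 2 lie too close to name a winner. Across the fork, the barrier in electronic energy above the separated molecules at ωB97M-V/def2-TZVP//B3LYP-D3(BJ)/def2-SVP in the gas phase of path 1 lies 2.2 kcal/mol below that of path 3. In the same comparison, the barrier in electronic energy above the separated molecules at ωB97M-V/def2-TZVP//B3LYP-D3(BJ)/def2-SVP in the gas phase of path 1 lies 2.5 kcal/mol below that of path 4. Over the whole series the calculation finds a range of 2.5 kcal/mol between the lowest and the highest value of the barrier in electronic energy above the separated molecules at ωB97M-V/def2-TZVP//B3LYP-D3(BJ)/def2-SVP in the gas phase in the series.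

What do the transition states look like? The bond orders are of Wiberg's kind, in the IAO basis and the charges are IAO charges, at B3LYP-D3(BJ)/def2-SVP. The transition state is early in all four paths.

How far have the two new bonds come on each path? On path 3, C4-C8 has covered 31% of the way to its product bond order at the transition state of path 3, and C3-C6 has covered 40% of the way to its product bond order. Path 4 shows the same pair of bonds: C4-C8 has covered 31% of the way to its product bond order at the transition state of path 4, and C3-C6 has covered 40% of the way to its product bond order. Turning to the other pairing, on path 2, C4-C6 has covered 44% of the way to its product bond order at the transition state of path 2, and C3-C8 has covered 26% of the way to its product bond order. For path 1, C4-C6 has covered 44% of the way to its product bond order at the transition state of path 1, and C3-C8 has covered 25% of the way to its product bond order. At the transition state of path 1, C3-C8 is less advanced than C4-C6.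

The charge on the chlorine-bearing carbon is the next thing to look at. Path 3 shows C3 with a charge of -0.12 e at the transition state of path 3, and path 4 shows C3 with a charge of -0.11 e at the transition state of path 4. In the other pairing, path 2 shows C3 with a charge of -0.13 e at the transition state of path 2, and path 1 shows C3 with a charge of -0.14 e at the transition state of path 1.

Path 3 has a 10.5 kcal/mol barrier in electronic energy above the separated molecules at B3LYP-D3(BJ)/def2-SVP in the gas phase on path 3. Path 4 has an 11.4 kcal/mol barrier in electronic energy above the separated molecules at B3LYP-D3(BJ)/def2-SVP in the gas phase on path 4. Path 2 has an 8.7 kcal/mol barrier in electronic energy above the separated molecules at B3LYP-D3(BJ)/def2-SVP in the gas phase on path 2. Path 1 has a 7.6 kcal/mol barrier in electronic energy above the separated molecules at B3LYP-D3(BJ)/def2-SVP in the gas phase on path 1.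

Beyond the transition states lie the four products. In rising order of the reaction energy in electronic energy between the separate, relaxed molecules of the two sides at ωB97M-V/def2-TZVP//B3LYP-D3(BJ)/def2-SVP in the gas phase: path 4, -50.3 kcal/mol; path 2, -48.4 kcal/mol, and path 1, -47.9 kcal/mol, and path 3, -47.6 kcal/mol, about the same.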